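`C[Si](C)(C)[C:11](=[CH2:2])/[CH:6]=[CH:5]\[CH:8]=[CH:1]/[CH3:4]>>C[Si](C)(C)/[C:11]([CH3:2])=[CH:6]/[CH:5]=[CH:8]\[CH:1]=[CH2:4]`

`Cl[C:11](=[CH2:2])/[CH:6]=[CH:5]\[CH:8]=[CH:1]/[CH3:4]>>Cl/[C:11]([CH3:2])=[CH:6]/[CH:5]=[CH:8]\[CH:1]=[CH2:4]`

Taken from left to right as drawn, the one reaction is a [1,7]-sigmatropic hydrogen shift and so is the other.

Both the trimethylsilyl member and the chloro member are built on the same seven-carbon chain, with the atoms in the sequence C2, C11, C6, C5, C8, C1, C4. On the left-hand side of each reaction stands a triene with a methylene end at C2 and a methyl group at C4, and H4 is one of the hydrogens of that methyl group. On the right-hand side stands a triene with a methyl group at C2, which now holds the former H4, and a methylene end at C4. The right-hand side has the bond H4-C2, which the left-hand side lacks, and H4-C4 is gone. C4-C1, C8-C5 and C6-C11 each rise to a double bond; C1-C8, C5-C6 and C11-C2 each drop to a single bond. The one group that is changed is a trimethylsilyl group in the trimethylsilyl member and a chloro group in the chloro member. On both sides of each reaction it sits on C11, an atom whose bonds C11-C2 and C6-C11 change, and C11 is next to C2, the atom that gains H4.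

The reaction energies compared are electronic ones, from the single level B3LYP-D3(BJ)/def2-SVP; reaction energies are ranked with their signs, the more negative being the lower, and not ranked at 1.0 kcal/mol or less apart; reactants and products keep their gas-phase structures, and the solvent model is applied to these in a single-point calculation; both reaction energies are defined alike: the difference between the reactant and the product, each at its lowest located minimum, with the left-hand side subtracted.

In the gas phase, -3.1 kcal/mol is computed as the reaction energy of the trimethylsilyl member, -4.3 kcal/mol as that of the chloro member, so that the chloro member lies 1.2 kcal/mol lower.

For the reaction energy in a conductor-like polarizable continuum model of toluene the calculation returns -3.3 kcal/mol for the trimethylsilyl member and -4.5 kcal/mol for the chloro member: the chloro member is lower in reaction energy by 1.2 kcal/mol.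

Subtracting the trimethylsilyl member's reaction energy from the chloro member's gives the energy of a formal exchange: the chloro member's reaction forwards, the trimethylsilyl member's backwards.

On going from the gas phase to the conductor-like model of toluene the reaction energy of the trimethylsilyl member shifts by -0.2 kcal/mol, the one of the chloro member by -0.2 kcal/mol; the difference is -1.2 kcal/mol both times: unchanged to the tenth.

Within the class (140 counted pairs from 63 reactions), this change of medium shifts a reaction energy by 0.1 kcal/mol and the difference within a pair by 0.1 kcal/mol, median sizes; in eight pairs out of ten the difference changes by at most 0.3 kcal/mol; a lower member can be named in the gas phase in 90 pairs: in the conductor-like model of toluene the same member is lower in 88, the other in none, and the call is too close in 2; this pair is part of that count.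

In the case of one more pair from this class, take the difference as it stands in the gas phase and use that value in the conductor-like model of toluene: eight pairs out of ten stay within 0.3 kcal/mol; in 88 of the 90 ranked pairs the lower member stays the same; here the difference is no steadier than a single reaction energy, whose median shift is 0.1 kcal/mol against 0.1 kcal/mol; whether the continuum model is right in itself, these counts do not say.

In this pair the difference is the same to the tenth at both settings, within the rule's 0.3 kcal/mol; in the gas phase as in the conductor-like model of toluene, the lower reaction energy belongs to the chloro member.

How often such an estimate holds was counted on some computed cases of the class; for further cases it may hold less often.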